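Notes to self on the ring closure `O=C(O)CC/[CH:1]=[O+:2]/[O-:8]>>O=C(O)CC[CH:1]1[O:8][O:2]1`. What the forecaster could see: the two drawn structures, the list of bonds that change, the level and the medium. What it could not see: any energy, any length, any bond order from the calculation.

Reading the structures. The reactant `O=C(O)CC/[CH:1]=[O+:2]/[O-:8]` carries a positive formal charge on O2 and a negative one on O8, and C1 bears one hydrogen and a chain that ends in a carboxylic acid group. In the product `O=C(O)CC[CH:1]1[O:8][O:2]1` C1, O2 and O8 make a three-membered ring. C1-O8 forms. C1-O2 drops to a single bond. Nothing breaks.

The barrier guess went like this. The forecaster reasoned that the terminal oxygen stands on the hydrogen side of C1, so that it would not have to pass the chain on its way in. That should make the closure easier than for the opposite arrangement. The forecaster thought the alkyl group would stabilise the open form only slightly. It reasoned further that the acid group could fold back toward the terminal oxygen and stabilise the reactant, which would push the barrier up somewhat. The guessed barrier was the forecaster's weighing of these two effects.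

For the geometry, the forecaster reasoned from the open-form separation of the two atoms and from the finished ring bond. Since it expected the closure to release energy with little electronic reorganisation, the forming bond should stand before the midpoint of the distance change. The forecaster judged that the two other ring bonds would be only partly adjusted there, so it guessed a central transition state.

Now the calculation, geometry to start with. The optimised saddle point has C1-O8 at 2.01 Å at the transition state, and the ring ends with C1-O8 at 1.39 Å at the product end of the path. On that distance, the blind forecast of 1.95 Å for C1-O8 at the transition state is 0.06 Å shorter than the calculated value and counts as a hit.

A convention for the energies: barriers are counted from the minimum at the reactant end of the path; unless something else is named they are given in electronic energy, in the gas phase, at ωB97M-V/def2-TZVP//B3LYP-D3(BJ)/def2-SVP. With three functionals on one geometry, the barrier in electronic energy above the minimum at the reactant end of the path in the gas phase, always with the saddle point and the minima on both sides as optimised at B3LYP-D3(BJ)/def2-SVP, comes to 18.7 kcal/mol at B3LYP-D3(BJ)/def2-SVP, 18.2 kcal/mol at M06-2X/def2-TZVP and 15.6 kcal/mol at ωB97M-V/def2-TZVP. The blind forecast of 17.0 kcal/mol for the barrier in electronic energy above the minimum at the reactant end of the path at ωB97M-V/def2-TZVP//B3LYP-D3(BJ)/def2-SVP in the gas phase lies 1.4 kcal/mol over the calculated value and counts as a hit. The closure comes with a reaction energy in electronic energy between the minima at the two ends of the path at ωB97M-V/def2-TZVP//B3LYP-D3(BJ)/def2-SVP in the gas phase that comes to -29.5 kcal/mol.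

Next, how far the bonds have come at the saddle point. For the terms, by bond order is meant the Wiberg bond order in the IAO basis, by charge the IAO charge, at B3LYP-D3(BJ)/def2-SVP. The computed structure shows C1-O8 with a bond order of 0.41 at the transition state and C1-O2 with a bond order of 1.39. Counted as progress, C1-O8 stands at 8% of its change in bond order, and along the path the bonds change in one stage. Charges for the record: C1 goes from a charge of 0.14 e on C1 at the reactant end of the path to a charge of 0.28 e on C1 at the transition state. O8 goes from a charge of -0.43 e on O8 at the reactant end of the path to a charge of -0.42 e on O8 at the transition state. As for where the saddle point lies on the path, the blind forecast that the transition state would be central does not hold: the saddle point is early.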